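`C[O:9][C:4](C)(C)[CH:2]1C[CH2:3]1`

Notes to self, cyclopropane to cyclobutane pair. The single change: C2 carries a hydrogen in `C[O:9][C:4](C)(C)[CH:2]1C[CH2:3]1` and an amino group in `C[O:9][C:4](C)(C)[C:2]1(N)C[CH2:3]1`. Nothing else differs. C2 is a reacting atom itself, a ring carbon of the cyclopropane, bonded to C3 and to C4.

What the drawing says for both members, using `C[O:9][C:4](C)(C)[CH:2]1C[CH2:3]1>>C[O:9][C@@H:2]1C[CH2:3][C:4]1(C)C` as the template. The methoxy oxygen O9 sits on C4 in the reactant and on C2 in the product. C3 sits on C2 in the reactant and on C4 in the product. Two bonds form, C4-C3 and C2-O9; two bonds break, C2-C3 and C4-O9. The three-membered ring of the reactant is a four-membered ring in the product `C[O:9][C@@:2]1(N)C[CH2:3][C:4]1(C)C`. The four reacting atoms C2, C3, C4 and O9 form a ring of four atoms at the transition state.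

Questions to keep open. What does the group on C2 do to the barrier? How far have the two bonds at C2 come at each saddle point? What charge sits on C2, and on O9?

Conventions for the energies: the level is B3LYP-D3/TZVP in the gas phase and the energies are given in electronic energy, unless something else is named; a barrier is counted from the reactant as the data set optimised it on its own. The energies are the RGD1 data set's own, at B3LYP-D3/TZVP; the set assigned each saddle point to its reaction with a trained classifier and reports no path followed from any of them at a DFT level; bond orders and charges are ours, at B3LYP-D3(BJ)/def2-SVP on the data set's geometries. On the barriers, from the hydrogen member to the amino member the barrier in electronic energy at B3LYP-D3/TZVP in the gas phase (above the reactant as the data set optimised it on its own) goes down by 8.3 kcal/mol, from 77.2 kcal/mol to 68.9 kcal/mol.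

Now the transition states, side by side. For bond orders and charges, the charges are IAO charges and the bond orders are of Wiberg's kind, in the IAO basis, at B3LYP-D3(BJ)/def2-SVP on the data set's geometries.

The amino group stands on C2. The bond to ask about next is C2-O9. The calculation finds that the share of its change in bond order that C2-O9 has made at the transition state of the amino member, 11%, is smaller than that at the transition state of the hydrogen member, 29%. For the other bond at C2, the share of its change in bond order that C2-C3 has made at the transition state of the amino member, 70%, is larger than that at the transition state of the hydrogen member, 62%. Then the bond that closes the four-membered ring: the share of its change in bond order that C4-C3 has made at the transition state of the amino member, 40%, is larger than that at the transition state of the hydrogen member, 31%. What does not separate the members: the two members are about the same in the share of its change in bond order that C4-O9 has made and the charge on C3, all at the transition state.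

Inside each member. For hydrogen, at the transition state of the hydrogen member, C2-C3 is less advanced than C4-O9, and C4-C3 and C2-O9 are about equally far along at the transition state of the hydrogen member. For amino, C4-C3 is further along than C2-O9 at the transition state of the amino member, and at the transition state of the amino member, C2-O9 is less advanced than C4-O9. On position, the transition state is central in both members.

Charges on the reacting atoms. At the substituted carbon, the charge on C2 at the transition state of the amino member, 0.27 e, is more positive than that at the transition state of the hydrogen member, 0.05 e. At the oxygen, the charge on O9 at the transition state of the hydrogen member, -0.62 e, is more positive than that at the transition state of the amino member, -0.69 e. At the carbon that gives up the oxygen, the charge on C4 at the transition state of the hydrogen member, 0.19 e, is more positive than that at the transition state of the amino member, 0.16 e.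

For the two sides of the step, the reaction energy in electronic energy at B3LYP-D3/TZVP in the gas phase (between the molecules of the two sides, each as the data set optimised it on its own) for the amino member, -9.3 kcal/mol, is lower than that for the hydrogen member, -4.5 kcal/mol.

Which share of bond change goes with the barrier in this pair?

In this pair the lower barrier in electronic energy at B3LYP-D3/TZVP in the gas phase goes with the smaller share of its change in bond order that C2-O9 has made at the transition state.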